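The forecaster thought first of the dipole, a linear triatomic that it expected to resist bending. It reasoned that breaking the internal multiple bonding of this partner would cost a great deal. The forecaster assumed that barriers of additions with this dipole would stand high whatever the alkene. The ring double bond between two carbonyl groups was thought to be a good acceptor, and the forecaster concluded that this should bring the barrier somewhat under that of a plain alkene. It reasoned, probably mistakenly, that the terminal nitrogen would be the nucleophilic end, which in nitrous oxide is usually taken to be the oxygen. On the forecaster's premise the nitrogen-carbon contact should be the tighter one at the saddle point, and the oxygen-carbon contact was expected to stay considerably longer. On the position of the saddle point the forecaster argued that the distortion of the dipole would keep it from being early, and that the stability of the new ring would keep it from being late.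

What has to be known before any of this can be tested? To begin with, who is who: partner A is `[N-:6]=[N+:2]=[O:7]`, which bears N2, N6 and O7, and partner B is `CC(=O)C1=CC(=O)[CH:4]=[CH:1]C1=O`, which bears C1 and C4. The drawn reaction is `[N-:6]=[N+:2]=[O:7].CC(=O)C1=CC(=O)[CH:4]=[CH:1]C1=O>>CC(=O)C1=CC(=O)[C@H:4]2[O:7][N:2]=[N:6][C@H:1]2C1=O`. O7-C4 forms and N6-C1 forms, and the drawn product carries a new five-membered ring fused to the six-membered carbon ring. The acetyl group sits on the other double bond of that carbon ring, away from C1 and C4.

How close have the partners come at the saddle point? For the oxygen end the optimised structure has O7-C4 measuring 2.00 Å at the transition state, against O7-C4 measuring 1.45 Å at the product end of the path. On this contact, the blind forecast of 2.30 Å for O7-C4 at the transition state is 0.30 Å longer than the calculated value. What of the nitrogen end? There the geometry shows N6-C1 measuring 1.94 Å. The forecast of 2.05 Å for N6-C1 is 0.11 Å longer than the calculated value and counts as a hit.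

A distance alone does not tell how much bonding there is, and a measure has to be agreed on: bond orders are Wiberg bond orders in the IAO basis and charges are IAO charges, at B3LYP-D3(BJ)/def2-SVP. By that measure, the bond order of O7-C4 at the transition state, 0.38, is smaller than that of N6-C1, 0.48. Inside the dipole the calculation finds an N6-N2 bond order of 2.07 at the transition state and an O7-N2 bond order of 1.38. How much of the way is that for the new bonds? Counted over both, the two forming bonds have made 46% of their change in bond order on average. As to where the saddle point lies, the blind forecast that the transition state would be central holds: this is a central transition state.

How high is it, and counted from where? The convention comes before any energy: barriers are counted from the complex of the two partners; unless something else is named they are given in electronic energy, in the gas phase, at PBE0-D3(BJ)/def2-TZVP//B3LYP-D3(BJ)/def2-SVP. What does bending the triatomic cost? From the separated molecules, the 37.5 kcal/mol of electronic energy to distort partner A, the 10.2 kcal/mol of electronic energy to distort partner B and the electronic interaction energy of -21.7 kcal/mol between them add up to the barrier of 26.0 kcal/mol in electronic energy above the separated molecules at B3LYP-D3(BJ)/def2-SVP in the gas phase. The remaining question concerns the climb from the complex. For it the computed profile has a barrier in electronic energy above the complex of the two partners at PBE0-D3(BJ)/def2-TZVP//B3LYP-D3(BJ)/def2-SVP in the gas phase that comes to 30.2 kcal/mol. Against that number, the blind forecast of 25.0 kcal/mol for the barrier in electronic energy above the complex of the two partners at PBE0-D3(BJ)/def2-TZVP//B3LYP-D3(BJ)/def2-SVP in the gas phase lies 5.2 kcal/mol under the calculated value.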